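Which bonds have to be made and which broken to cross `C[C:6](=[O:9])[C:1](c1cccnc1)=[C:3]=[O:8].C[C:2]#[CH:4]>>C[c:6]1[o:9][cH:4][c:2](C)[c:3](=[O:8])[c:1]1-c1cccnc1`?

The step drawn here, read from left to right, is a [4+2] cycloaddition of an alpha-oxoketene with an alkyne to a 4H-pyran-4-one.

Two bonds form, O9-C4 and C3-C2. No bond breaks outright: each pair of atoms bonded on the left is still bonded on the right, and the old bonds change only in drawn order.

What are the molecules on the two sides? The left side holds `C[C:6](=[O:9])[C:1](=[C:3]=[O:8])c1cccnc1`, a ketene in which C3 is doubly bonded to C1 and to O8, and whose C1 also carries an acetyl group, with C6 as its carbonyl carbon and O9 as its carbonyl oxygen. Beside it stands propyne, `[CH:4]#[C:2]C`, with the triple bond C4-C2. The right side holds one molecule, `Cc1occ(C)c(=O)c1-c1cccnc1`, with a ring of six atoms, one of them oxygen.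

Which atoms do the new bonds join? O9, the acetyl oxygen, bonds to C4, the alkyne end that bears hydrogen. C3, the middle carbon of the ketene, bonds to C2, the alkyne carbon that bears a methyl group. The ring runs O9, C4, C2, C3, C1, C6 and back to O9, with O8 on C3 as a carbonyl oxygen outside it.

How do the old bonds read on the product side? O9-C6 drops to a single bond, and C1-C3 drops to a single bond. C6-C1 rises to a double bond. C4-C2, triple in propyne, is a double bond in the ring.

What else sits at the reacting atoms? C6 bears a methyl group. C1 bears a pyridine ring, joined through a ring carbon that is separated from the ring nitrogen by one further carbon.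

The comparison is of electronic energies in the gas phase; the geometries come from B3LYP-D3(BJ)/def2-SVP and stay the same at both levels; reaction energies are differences between the separate, relaxed molecules of the two sides.

From B3LYP-D3(BJ)/def2-SVP to ωB97M-V/def2-TZVP this step's reaction energy goes from -64.4 kcal/mol to -58.4 kcal/mol; the shift is +6.0 kcal/mol.

Among the 277 steps counted for this class, the median shift is +6.0 kcal/mol and eight of ten fall between +4.5 kcal/mol and +7.2 kcal/mol; this step is among those counted and lies inside that span.

On a further step of the class, the reaction energy at ωB97M-V/def2-TZVP is estimated as the one at B3LYP-D3(BJ)/def2-SVP plus 6.0 kcal/mol, give or take 1.5 kcal/mol, as far as that span reaches from the median; the margin is on the shift between the two levels alone, not on how accurate either level is.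

Worked on this step, -64.4 kcal/mol plus 6.0 kcal/mol makes -58.4 kcal/mol: the value at ωB97M-V/def2-TZVP, to the tenth.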